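Look at the step on the board with me: `[CH:8]#[N+:1][NH-:9].Cc1ccc([C:7]#[C:6]C)cc1>>Cc1ccc(-[c:7]2[cH:8][n:1][nH:9][c:6]2C)cc1`. The forecaster's first thought on seeing these structures was that a linear dipole would add across a triple bond and build a new ring.

The step drawn here, read from left to right, is a 1,3-dipolar cycloaddition of a nitrile imine to an alkyne.

Partner A is `[CH:8]#[N+:1][NH-:9]`, which bears N1, C8 and N9, and partner B is `C[C:6]#[C:7]c1ccc(C)cc1`, which bears C6 and C7.

What can you read off the drawing before anyone computes anything? In partner A, N1 stands in the middle and carries the positive formal charge, and N9 at one end carries the negative one. C8 at the other end is triply bonded to N1. In partner B, C7 and C6 share the triple bond. C7 carries the aryl ring and C6 carries the methyl group. Which bonds must form? C8-C7 and N9-C6, two in all. The product holds a five-membered ring with two neighbouring nitrogens, and the aryl and methyl groups stay on their carbons.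

Now follow the forecaster, who had only this drawing to go on. The forecaster reasoned that two pi bonds would be traded for two sigma bonds. The step should then be strongly exothermic, and the transition state should come early, with the forming bonds still long. And the height of the barrier? The forecaster thought that this dipole would be reactive, with a small frontier-orbital gap to the alkyne. Conjugation with the aryl ring should also activate the alkyne mildly. From these points the forecaster inferred a figure for the barrier above the complex of the two partners.

What about the two forming bonds? The forecaster judged that C8 would be the more nucleophilic end of partner A. The forecaster argued that C7 would be the better partner for it, since the aryl ring could stabilise developing character there, but this argument is probably mistaken, as attack at C7 would develop that character on C6 instead. On the forecaster's argument, C8-C7 should then be the shorter of the two forming bonds at the transition state, and N9-C6 should be the longer.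

So let us turn to the calculation. Before any energy appears, fix the convention: unless the sentence names something else, read every energy as enthalpy at ωB97M-V/def2-TZVP on geometries from B3LYP-D3(BJ)/def2-SVP in the gas phase and every barrier as measured from the complex of the two partners.

How far apart do the two ends of the path lie? The calculation has a -100.3 kcal/mol reaction energy at ωB97M-V/def2-TZVP//B3LYP-D3(BJ)/def2-SVP in the gas phase, in enthalpy, between the minima at the two ends of the path.

And what stands between those ends? The path runs in one stage, through a saddle point with a single imaginary frequency of 390i cm-1.

How high is that saddle point? Level after level on the same structures (the saddle point and the minima on both sides, from B3LYP-D3(BJ)/def2-SVP), the barrier in enthalpy above the complex of the two partners in the gas phase reads 14.4 kcal/mol at B3LYP-D3(BJ)/def2-SVP, 14.2 kcal/mol at B3LYP/6-31G(d), 16.8 kcal/mol at M06-2X/def2-TZVP, 13.6 kcal/mol at PBE0-D3(BJ)/def2-SVP and 15.2 kcal/mol at ωB97M-V/def2-TZVP. The blind forecast of 12.0 kcal/mol for the barrier in enthalpy above the complex of the two partners at ωB97M-V/def2-TZVP//B3LYP-D3(BJ)/def2-SVP in the gas phase was 3.2 kcal/mol too low.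

Now step onto the saddle point and take your ruler to it. The optimised structure has C8-C7 measuring 2.30 Å at the transition state. The forecast of 2.22 Å for C8-C7 was 0.08 Å too short, which counts as a hit.

Move your ruler across the ring to the second new bond. Here the structure has N9-C6 measuring 2.44 Å. The forecast of 2.50 Å for N9-C6 was 0.06 Å too long, which counts as a hit.

For scale, compare the finished ring, with C8-C7 measuring 1.43 Å at the product end of the path and N9-C6 measuring 1.36 Å. What does the motion across the barrier look like? In the computed vibration, of the stretching of the two forming bonds in the imaginary mode, C8-C7 makes up 68%.

That leaves the look of the transition state, and you need one definition for it: by bond order is meant the Wiberg bond order in the IAO basis, by charge the IAO charge, at B3LYP-D3(BJ)/def2-SVP.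

Begin with the electrons on the two ends of partner A. The calculation assigns -0.21 e on C8 at the reactant end of the path and -0.13 e on C8 at the transition state. At the nitrogen end you read -0.42 e on N9 at the reactant end of the path and -0.37 e on N9 at the transition state.

What do the new bonds look like at the saddle point? The bond order of C8-C7 at the transition state, 0.23, and that of N9-C6, 0.19, are about the same. The bonds inside the partners belong in the same view, with an N1-N9 bond order of 1.49 at the transition state, a C8-N1 bond order of 2.13 and a C7-C6 bond order of 2.50.

How far along the road is that? C8-C7 has made 18% of its change in bond order, and N9-C6 has made 15% of its change in bond order. C8-C7 and N9-C6 are about equally far along at the transition state, and the two forming bonds have made 16% of their change in bond order on average at the transition state.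

On the position of the saddle point along the path, the blind forecast that the transition state would be early holds: the saddle point is early.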